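`[H]/N=C(C)\[C:8](C[CH2:5][CH2:1][NH2:9])=[N:3]/[H]`

Six atoms make up the ring in which the bonds change at the saddle point: C1, C5, C8, N3, H9 and N9. The reaction as drawn is `[H]/N=C(C)\[C:8](C[CH2:5][CH2:1][NH2:9])=[N:3]/[H]>>[H]/N=C(/C)[C:8]1([NH2:3])C[CH2:5]1.[NH:9]=[CH2:1]`.

In this step, as in every member of its class, a carbon-carbon bond forms, a hydrogen-nitrogen bond forms, a carbon-carbon bond breaks, a hydrogen-nitrogen bond breaks, a carbon-nitrogen single bond becomes a double bond and a carbon-nitrogen double bond becomes a single bond; the members are steps that start from one molecule, all from two public data sets and recomputed here. Of a structure only the changing bonds, and which of them have an atom in common, decide on membership; 10 non-hydrogen atoms is the largest member's size.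

What is the reactant? It is one open chain with two imine groups on neighbouring carbons. C8 carries the imine nitrogen N3, which bears a single hydrogen, and it is bonded to the carbon of the second imine group, which also bears a methyl group. C8 has no hydrogen of its own. Its third bond leads into a chain of three methylene carbons: an unlabelled one, then C5, then C1. The chain ends in an amino group, whose nitrogen N9 bears two hydrogens, H9 among them.

Which bonds change between these atoms? C5-C8 forms and C1-C5 breaks. N9-H9 breaks and N3-H9 forms, which places H9 on N3. C1-N9 rises to a double bond, and C8-N3 drops to a single bond.

What is new in the products? The step gives two molecules. C8, C5 and the unlabelled methylene carbon now make a three-membered ring, and C8 bears an amino group, with N3 as its nitrogen, on that ring. C1 and N9 make up the second product, a one-carbon imine.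

In this class one molecule passes through the saddle point; its barriers here are measured from the minimum at the reactant end of the path, at B3LYP-D3(BJ)/def2-SVP, gas phase, on that level's own geometries and harmonic frequencies. No vibration is ever at rest; what all of them keep at absolute zero is the zero-point energy, and its change enters the barrier. This step has an electronic barrier of 68.9 kcal/mol; with zero-point energy it stands at 65.0 kcal/mol: a correction of -3.9 kcal/mol. Counted over 39 of the class's steps, the correction has a median of -3.5 kcal/mol; the middle four fifths reach from -4.8 kcal/mol to -2.6 kcal/mol; the step told here lies inside that range. A margin of 1.3 kcal/mol around the electronic barrier less 3.5 kcal/mol took in at least four in five of these steps: keep it for a further step. Here: 68.9 kcal/mol less 3.5 kcal/mol leaves 65.4 kcal/mol, against 65.0 kcal/mol computed: 0.4 kcal/mol apart, inside the margin. On the same geometries the more reliable ωB97M-V/def2-TZVP gives this step an electronic barrier of 78.5 kcal/mol.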